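In `[CH2:5]=[O+:9][O-:7].c1cc([CH:3]=[CH2:6])co1>>c1cc([C@@H:3]2[O:7][O:9][CH2:5][CH2:6]2)co1`, a furan ring and one hydrogen sit on C3, two hydrogens sit on C6, two hydrogens sit on C5, and O7 is bonded to O9 alone. The step drawn here, read from left to right, is a 1,3-dipolar cycloaddition of a carbonyl oxide to an alkene.

What is each molecule? The carbonyl oxide `[CH2:5]=[O+:9][O-:7]` is a chain of three atoms, C5, O9 and O7, with a double bond at C5-O9, a formal positive charge on O9 and a formal negative charge on O7. The alkene `[CH2:6]=[CH:3]c1ccoc1` is a vinyl group on a furan ring: C3 is attached to a ring carbon one atom removed from the ring oxygen, and C6 is the methylene end. The product `c1cc([C@H:3]2[CH2:6][CH2:5][O:9][O:7]2)co1` is a saturated five-membered ring of C3, O7, O9, C5 and C6, with the furan ring as its substituent and no formal charges.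

Which bonds are new? C5-C6 forms between the two methylene carbons. O7-C3 forms between the terminal oxygen and the carbon bearing the furan ring.

Which bonds are gone? No pair of atoms parts. C5-O9 drops to a single bond, and C6-C3 drops to a single bond.

What is new at C3? It is a stereocentre in the product, drawn with one configuration.

Only the level of the energy changes: the geometries are those of B3LYP-D3(BJ)/def2-SVP; the comparison is of electronic energies in the gas phase; by reaction energy is meant the difference between the separate, relaxed molecules of the two sides.

This step's reaction energy is -64.9 kcal/mol at B3LYP-D3(BJ)/def2-SVP and -69.3 kcal/mol at ωB97M-V/def2-TZVP; the shift is -4.4 kcal/mol.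

Among the 241 steps counted for this class, the median shift is -4.2 kcal/mol, with eight of ten between -5.1 kcal/mol and -3.0 kcal/mol; this step is among those counted and lies inside that span.

For a further step in this class, take 4.2 kcal/mol off the value at B3LYP-D3(BJ)/def2-SVP, and the result estimates its reaction energy at ωB97M-V/def2-TZVP, allowing 1.2 kcal/mol, that span's farthest reach from its median; such a margin covers the move from one level to the other and says nothing of the error left at the second.

This step by the rule: -64.9 kcal/mol less 4.2 kcal/mol comes to -69.1 kcal/mol; at ωB97M-V/def2-TZVP the calculation gives -69.3 kcal/mol; the difference, 0.2 kcal/mol, is inside the margin.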